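Which bonds change in the step `CCO[C@:2]1(C)[C:8](=O)[CH:6]=[C:4]1C>>CCO/[C:2](C)=[C:4](\C)[CH:6]=[C:8]=O`, and what does the calculation give for its barrier? As drawn, from left to right, this step is an electrocyclic ring opening of a cyclobutenone to a vinylketene.

C8-C2 is the one bond that has to be broken, and no bond has to be made between atoms that start out unbonded. Three other bonds change their order as drawn: C4-C2 rises to a double bond, C8-C6 rises to a double bond, and C6-C4 drops to a single bond. The reactant holds these four carbons in a four-membered ring, which runs C2, C8, C6, C4 and back to C2. C2 is a stereocentre with no hydrogen: besides its ring neighbours C8 and C4, it carries an ethoxy group and a methyl group. C8 is the carbonyl carbon of the ring, doubly bonded to its oxygen. C6 carries the one hydrogen on the ring and is doubly bonded to C4, which carries a methyl group. The ethyl part of the ethoxy group and both methyl groups stand outside the list of changing bonds.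

The product is an open chain with two new features. C8 now bears two double bonds, to its oxygen and to C6: this end of the chain is a ketene. The other new feature is the C2-C4 double bond, with the ethoxy and methyl groups on C2, and a methyl group and C6 on C4. As drawn, the ethoxy group and the methyl group on C4 stand on the same side of that double bond. The stereocentre at C2 is gone with the ring.

Geometries from B3LYP-D3(BJ)/def2-SVP; on them electronic energies in the gas phase, barriers from the reactant at its lowest located minimum. 24.8 kcal/mol at B3LYP-D3(BJ)/def2-SVP, 24.3 kcal/mol at B3LYP-D3(BJ)/def2-TZVP: this step's barrier moves by -0.5 kcal/mol between the two. The 578 steps of its class computed alike show -1.3 kcal/mol in the median for that change, eight of ten between -2.1 kcal/mol and -0.7 kcal/mol: this step lies over the upper end of that span. In eight of ten or more of these steps the class's median, added to the barrier at B3LYP-D3(BJ)/def2-SVP, gave the barrier at B3LYP-D3(BJ)/def2-TZVP to within 0.8 kcal/mol: on a next step of the class computed alike allow for that much. Tried on this step: 23.5 kcal/mol expected, 24.3 kcal/mol found at B3LYP-D3(BJ)/def2-TZVP: off by 0.8 kcal/mol, inside the allowance.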